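`C[C+]([CH:8]=[CH2:4])[C:3](F)=[CH2:5]`

Fluorine sits on C3, a methyl group sits on the carbon bonded to C3, and one hydrogen sits on C8 in `C[C+]([CH:8]=[CH2:4])[C:3](F)=[CH2:5]>>CC1=[C:3](F)[CH2:5][CH2:4][CH+:8]1`. The step drawn here, read from left to right, is a 4 pi electrocyclic ring closure of a pentadienyl cation.

The reactant `C[C+]([CH:8]=[CH2:4])[C:3](F)=[CH2:5]` is an open chain of five carbons carrying a single positive charge. That charge is drawn on the middle carbon of the chain, which has no label in the drawing and is bonded to three carbons: the methyl carbon, C3 and C8. On one side of it stands a vinyl group, with C8 double-bonded to C4. C4 is a methylene end with two hydrogens. On the other side stands C3, double-bonded to C5, and C3 carries the fluorine where C8 carries its hydrogen. C5 is the second methylene end. C4 and C5 are therefore the two ends of the chain, and neither bears any group beyond its two hydrogens.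

The one bond that forms joins those two ends: C4-C5 forms. C4-C8 drops to a single bond, and C3-C5 drops to a single bond. No bond breaks in the drawing, and no hydrogen changes its carbon.

The product `CC1=[C:3](F)[CH2:5][CH2:4][CH+:8]1` holds a new five-membered ring of carbon atoms, closed by C4-C5. C4 and C5 are now ring methylene carbons. C3 keeps its fluorine and now bears a ring double bond, drawn to the carbon with the methyl group. The positive charge is now drawn on C8.

On geometries from B3LYP-D3(BJ)/def2-SVP throughout: electronic energies in the gas phase, with barriers from the reactant at its lowest located minimum. At B3LYP-D3(BJ)/def2-SVP this step's barrier is 9.1 kcal/mol, at B3LYP-D3(BJ)/def2-TZVP 8.7 kcal/mol: a move by -0.4 kcal/mol. The class's own record, 188 steps computed alike: a median move of 0.0 kcal/mol, eight of ten from -0.8 kcal/mol to +0.4 kcal/mol: this step lies inside that span. Between B3LYP-D3(BJ)/def2-SVP and B3LYP-D3(BJ)/def2-TZVP the class's median move is small, 0.0 kcal/mol: on a next step of this class computed alike it is the allowance that counts: 0.8 kcal/mol around the barrier at B3LYP-D3(BJ)/def2-SVP with the median added, as in eight of ten or more of these steps. For this step too the sum came within the allowance: 9.1 kcal/mol, 0.4 kcal/mol from its barrier at B3LYP-D3(BJ)/def2-TZVP; taken as it is, the barrier at B3LYP-D3(BJ)/def2-SVP misses that at B3LYP-D3(BJ)/def2-TZVP by 0.4 kcal/mol; this step is itself among the 188 steps counted.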